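`C=C[N:5]=[N+:1]=[N-:8].Brc1ccc([C:3]#[CH:4])cc1>>C=C[n:5]1[n:1][n:8][c:3](-c2ccc(Br)cc2)[cH:4]1`

`CS(=O)(=O)[N:5]=[N+:1]=[N-:8].Brc1ccc([C:3]#[CH:4])cc1>>CS(=O)(=O)[n:5]1[n:1][n:8][c:3](-c2ccc(Br)cc2)[cH:4]1`

The two reactions shown share their class: either one, taken from left to right as drawn, is a 1,3-dipolar cycloaddition of an azide to an alkyne.

The single change between the two structures is the group on N5: a vinyl group in the vinyl member, a methylsulfonyl group in the methylsulfonyl member. In each member the left-hand side holds two separate molecules. One is the azide, a chain of three nitrogen atoms, N5, N1 and N8, with the group on the end atom N5 and with N8 free at the other end. The other is the alkyne, the same in both members, with a bromophenyl ring on C3 and a hydrogen on C4. The right-hand side holds one molecule, built around a five-membered ring of three nitrogen atoms and two carbon atoms. Its atoms run N5, N1, N8, C3, C4 and back to N5. The new bonds are N5-C4 and N8-C3, the same in both members, and they join the two molecules of the left-hand side. No bond is gone as drawn: the atoms of N1-N8 and of C4-C3 remain bonded in the ring, and C4-C3, a triple bond on the left-hand side, is a ring bond on the right-hand side. The changed group sits directly on an atom whose bonds change, on each side: on the left-hand side on N5 at the end of the chain, on the right-hand side on the same N5 as a ring atom bonded to C4. The methylsulfonyl group is attached to N5 through its sulfur atom, the vinyl group through a carbon atom.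

Which member has the lower, that is the more negative, reaction energy is said only for differences above 1.0 kcal/mol; reactants and products keep their gas-phase structures, and the solvent model is applied to these in a single-point calculation; what is compared throughout is the electronic reaction energy at B3LYP-D3(BJ)/def2-SVP; right-hand side less left-hand side, taken between the separate, relaxed molecules of the two sides: that is either member's reaction energy.

The reaction energies in the gas phase are -73.0 kcal/mol (the vinyl member) and -68.5 kcal/mol (the methylsulfonyl member), so that the vinyl member lies 4.5 kcal/mol lower.

The vinyl member's reaction energy in a conductor-like polarizable continuum model of toluene amounts to -73.9 kcal/mol, the methylsulfonyl member's to -68.3 kcal/mol; the difference comes to 5.6 kcal/mol, and the lower value belongs to the vinyl member.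

Subtracting the vinyl member's reaction energy from the methylsulfonyl member's gives the energy of a formal exchange: the methylsulfonyl member's reaction forwards, the vinyl member's backwards.

Putting the conductor-like model of toluene in place of the gas phase shifts the vinyl member's reaction energy by -0.9 kcal/mol and the methylsulfonyl member's by +0.2 kcal/mol; with its sign, the difference is +4.5 kcal/mol before and +5.6 kcal/mol after the change, 1.1 kcal/mol apart.

The count for this class covers 420 pairs built from 327 reactions: by size, reaction energies shift by 0.6 kcal/mol in the median and differences change by 0.2 kcal/mol; eight in ten differences change by no more than 0.6 kcal/mol; of 264 pairs with a lower member in the gas phase, that member is still the lower in the conductor-like model of toluene in 237, the other one in none, and the call is too close in 27; that count includes this pair.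

Looking ahead to the next pair of this class, take the difference as it stands in the gas phase and use that value in the conductor-like model of toluene: eight pairs out of ten stay within 0.6 kcal/mol; the lower member stays the lower in 237 of 264 pairs that can be ranked; one reaction energy alone shifts by 0.6 kcal/mol in the median, at least double the 0.2 kcal/mol of a difference; the accuracy of the continuum model is not what these counts test.

In this pair the difference changes by 1.1 kcal/mol, outside the rule's 0.6 kcal/mol; the vinyl member stays the lower member, in the gas phase and in the conductor-like model of toluene.

How often such an estimate holds was counted on some computed cases of the class; for further cases it may hold less often.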